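Question: which bonds change in the step `C=[C:6](C/[C:1](O)=[C:7](/C)O)[OH:2]>>C=[C:6]1C[C@:1]1(O)[C:7](C)(O)[OH:2]`, and how high is its barrier? C1 and C7 are joined by a carbon-carbon double bond, and each bears a hydroxyl group; C7 also bears a methyl group. C1 is linked through a methylene carbon to C6, and C6 bears the hydroxyl oxygen O2 and a double bond to a terminal methylene group. A carbon-carbon bond forms, a carbon-oxygen bond forms, a carbon-oxygen bond breaks and a carbon-carbon double bond becomes a single bond: this pattern the step shares with the other members of its class, steps that start from one molecule, all from a public data set, all recomputed alike. The sorting looks at the changing bonds and at which of them share an atom, at nothing beyond in the molecule; the members hold up to 10 non-hydrogen atoms.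

The reactant is a single open chain of six carbon atoms with three hydroxyl groups and two carbon-carbon double bonds. C6-O2 breaks, and O2 is taken up by C7, where the new C7-O2 bond forms. The new C1-C6 bond closes across the methylene link between these two carbons. C1-C7 drops to a single bond. At the saddle point the reacting atoms C1, C6, C7 and O2 form a ring of four atoms. What is new in the product `C=[C:6]1C[C@:1]1(O)[C:7](C)(O)[OH:2]` is a three-membered carbon ring made up of C1, C6 and the methylene carbon. C1 is now a ring carbon bearing a hydroxyl group and C7, C6 bears no oxygen, and C7 carries two hydroxyl groups beside its methyl group.

Electronic energies in the gas phase, barriers from the minimum at the reactant end of the path; both levels on geometries from B3LYP-D3(BJ)/def2-SVP. Between M06-2X/def2-TZVP and ωB97M-V/def2-TZVP this step's barrier moves by -3.2 kcal/mol: from 89.3 kcal/mol to 86.1 kcal/mol. The class's own record, 125 steps computed alike: a median move of -2.7 kcal/mol, eight of ten from -3.8 kcal/mol to -1.8 kcal/mol: this step lies inside that span. With the median of the class added, the barrier at M06-2X/def2-TZVP met the one at ωB97M-V/def2-TZVP within 1.1 kcal/mol in eight of ten or more of the counted steps; the same sum and allowance serve for a next step computed alike. Taken as it is, this step's barrier at M06-2X/def2-TZVP misses the one at ωB97M-V/def2-TZVP by 3.2 kcal/mol; with the median added the sum reads 86.6 kcal/mol and misses by 0.5 kcal/mol: within the allowance. This step is one of the 125 steps counted.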